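`CC(=O)[N-:9][N+:7](C)=[CH2:1].CO[C:5](C)=[CH2:8]`

C1-C8 and N9-C5 are the two bonds you have to make in `CC(=O)[N-:9][N+:7](C)=[CH2:1].CO[C:5](C)=[CH2:8]>>CO[C@:5]1(C)[N:9](C(C)=O)[N:7](C)[CH2:1][CH2:8]1`. Who are the partners? On the left stands `[CH2:1]=[N+:7](C)[N-:9]C(C)=O`, built on a chain of three atoms, C1, N7 and N9, and beside it stands `[CH2:8]=[C:5](C)OC`, with its double bond between C5 and C8. On the right stands `CO[C@@]1(C)CCN(C)N1C(C)=O`. As drawn, from left to right, this step is a 1,3-dipolar cycloaddition of an azomethine imine to an alkene.

Now walk through the step atom by atom, and keep the drawing in front of you. Start with the chain of three. C1 is a methylene end: it carries two hydrogens and a double bond to N7. N7 carries the formal positive charge and a methyl group. N9 is joined to N7 by a single bond, and it carries the formal negative charge and an acetyl group, so a carbonyl carbon stands directly on that nitrogen.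

What about the alkene? C8 is a methylene end as well, with two hydrogens. C5 has no hydrogen at all: it carries a methoxy group and a methyl group.

So which atoms meet? The methylene end C1 meets the methylene end C8, and N9 meets C5, the carbon with the methoxy and methyl groups. What becomes of the two double bonds? C1-N7 drops to a single bond. C8-C5 drops to a single bond.

Now read the product. Follow its ring round: C5, N9, N7, C1, C8, and back to C5. That makes a ring of five atoms, with two nitrogens side by side and three carbons. C1 and C8 are now neighbouring methylene groups. N7 keeps its methyl group and N9 keeps its acetyl group, and the drawn product carries no formal charge. C5 now has four different neighbours, namely the methoxy oxygen, the methyl carbon, N9 and C8, so it is a stereocentre, and the product is drawn with one configuration there. The transition state of this step has the endo shape. Endo and exo go by the alkene's methyl group here, and not by its ether group.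

Counted from the complex of the two partners, the energies are electronic, at B3LYP-D3(BJ)/def2-SVP in the gas phase; how far a bond has come is measured by the share made of its change in Wiberg bond order from end to end of the path. 11.8 kcal/mol is the barrier, -34.6 kcal/mol the reaction energy. At the saddle point C1-C8 measures 2.18 Å (bond order 0.38) and N9-C5 measures 2.46 Å (bond order 0.18). At the saddle point the two forming bonds have come 29% of their way on the mean; its class, 120 steps computed alike, has a median of 31%, with eight of ten from 27% to 34%: this step lies inside that span. These steps split at their median reaction energy, -37.5 kcal/mol: the more downhill half has its saddle points at a median of 31%, the other half at 32%: in this class the two halves do not part clearly; this step is of the less downhill half. Its class beside two others computed alike, in the order of their median reaction energies; each gives that median and the median of how far the bonds have come at the saddle points: this step's class, 120 steps: -37.5 kcal/mol, 31%; a [2+2] cycloaddition of a ketene with an alkene to a cyclobutanone, 53 steps: -28.4 kcal/mol, 41%; a Cope rearrangement, 509 steps: -2.0 kcal/mol, 49%.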